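`O=C1CC[N+:9](=[CH2:2])[N-:3]1.C1C[C:7](=[O:1])CCO1`

Two bonds have to be made in the step we draw here, C2-C7 and N3-O1: `O=C1CC[N+:9](=[CH2:2])[N-:3]1.C1C[C:7](=[O:1])CCO1>>O=C1CC[N:9]2[CH2:2][C:7]3(CCOCC3)[O:1][N:3]12`. C2-N9 drops to a single bond, and C7-O1 drops to a single bond. The step drawn here, read from left to right, is a 1,3-dipolar cycloaddition of an azomethine imine to a carbonyl group. This way round is one of two ways in which these two partners could add; calculation alone does not settle which way such partners take in an experiment.

Let us name the players. Partner A is `[CH2:2]=[N+:9]1CCC(=O)[N-:3]1`, which bears C2, N3 and N9, and partner B is `[O:1]=[C:7]1CCOCC1`, which bears O1 and C7. Partner A is a five-membered ring with a carbonyl group in it, and partner B is a six-membered ring with a carbonyl group and a ring oxygen. In partner A the formal negative charge stands on N3, which is bonded to that ring's carbonyl carbon, and the formal positive charge stands on N9, which carries the methylene end C2. In partner B, C7 is the carbonyl carbon and O1 its oxygen.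

Two questions wait for us: do C2-C7 and N3-O1 form in one stage, and which of them has come further at the saddle point? Let us take the path. Along the path the bonds change in one stage, through a saddle point with a single imaginary frequency of 212i cm-1. We look at that saddle point closely. The optimised structure has lengths of 1.77 Å for C2-C7 and 2.18 Å for N3-O1 at the transition state. The path ends with C2-C7 measuring 1.57 Å at the product end of the path and N3-O1 measuring 1.51 Å.

How far has each bond come by then in its bond order? Our convention: the charges are IAO charges and the bond orders are of Wiberg's kind, in the IAO basis, at B3LYP-D3(BJ)/def2-SVP. C2-C7 has covered 71% of the way to its product bond order at the transition state, while N3-O1 has covered 33% of the way to its product bond order. Along the path N3-O1 lags behind C2-C7, and the transition state is central.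

Which partner gives electrons at that point? Partner A has given up 0.31 e of charge at the transition state, and partner B has taken up 0.31 e of charge at the transition state.

How high is the climb? For the energies we fix the setting, unless another is named: enthalpy, ωB97X-D/def2-SVP//B3LYP-D3(BJ)/def2-SVP, the gas phase, with a barrier measured from the separated molecules. The climb comes out as a 20.7 kcal/mol barrier in enthalpy above the separated molecules at ωB97X-D/def2-SVP//B3LYP-D3(BJ)/def2-SVP in the gas phase.

What does it cost to bend each partner into shape? The electronic distortion energy of partner B at B3LYP-D3(BJ)/def2-SVP in the gas phase, 26.4 kcal/mol, is larger than that of partner A, 24.6 kcal/mol. And what do the two bent partners get back from meeting each other? The calculation places an electronic interaction energy of -31.9 kcal/mol between the two distorted partners at the transition state at B3LYP-D3(BJ)/def2-SVP in the gas phase.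

Where does the step end? The path arrives at a reaction energy that comes to 9.4 kcal/mol in enthalpy between the separate, relaxed molecules of the two sides at ωB97X-D/def2-SVP//B3LYP-D3(BJ)/def2-SVP in the gas phase.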